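`C[C:2](C)=[N:3]/[CH:7]=[C:8](\C)N`

Both members share one skeleton, a four-atom chain C2, N3, C7, C8 with double bonds drawn between C2 and N3 and between C7 and C8. C2 carries two methyl groups. C8 carries a methyl group and an amino group. The hydrogen member is `C[C:2](C)=[N:3]/[CH:7]=[C:8](\C)N`, the methyl member `C[C:2](C)=[N:3]/[C:7](C)=[C:8](\C)N`, and the one position that varies is C7, which bears hydrogen in the one and a methyl group in the other. In the drawn reaction, `C[C:2](C)=[N:3]/[CH:7]=[C:8](\C)N>>C[C:2]1(C)[N:3]=[CH:7][C:8]1(C)N`, the bond C8-C2 forms and a ring of four atoms results. C8-C7 drops to a single bond, C7-N3 rises to a double bond, and C2-N3 drops to a single bond. C7 itself is no partner in the new bond; it stands next to C8, which is, and it is part of two of the bonds whose order changes.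

From the structures alone the forecaster reasoned that a change at an atom outside the new bond should have only a second-order effect. It reasoned that the methyl group on C7 would be eclipsed with the substituents of C8 in the reactant, and that this should be relieved as C8 goes toward tetrahedral. The forecaster argued that the methyl group would also donate electron density into the four-centre array of the transition state. It thought that the imine developing between N3 and C7 should profit from the additional substituent, and that the product side would pull the same way. The forecaster expected no penalty from the two methyl groups on C2.

For the energies a convention is needed: barriers are counted from the reactant as the data set optimised it on its own; unless something else is named they are given in electronic energy, in the gas phase, at B3LYP-D3/TZVP. The energies are the RGD1 data set's own, at B3LYP-D3/TZVP; the set assigned each saddle point to its reaction with a trained classifier and reports no path followed from any of them at a DFT level; bond orders and charges are ours, at B3LYP-D3(BJ)/def2-SVP on the data set's geometries. On which member has which barrier: the blind forecast that the methyl member would have the lower barrier holds: the barrier in electronic energy at B3LYP-D3/TZVP in the gas phase (above the reactant as the data set optimised it on its own) for the hydrogen member, 45.0 kcal/mol, is higher than that for the methyl member, 36.2 kcal/mol. From one member to the other, the calculation gives this difference: the barrier in electronic energy at B3LYP-D3/TZVP in the gas phase (above the reactant as the data set optimised it on its own) of the methyl member lies 8.8 kcal/mol below that of the hydrogen member. On the size of the gap: the blind forecast of 1.5 kcal/mol for the gap by which the methyl member would lie below the other, both barriers taken in electronic energy at B3LYP-D3/TZVP in the gas phase (above the reactant as the data set optimised it on its own), came out 7.3 kcal/mol too small.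

The two saddle points can now be set side by side. The reacting atoms form a ring of four atoms in each. For what follows, the bond orders are of Wiberg's kind, in the IAO basis and the charges are IAO charges, at B3LYP-D3(BJ)/def2-SVP on the data set's geometries. The bond to ask about is C8-C2, with the atoms at its two ends, and the calculation finds that the two members are about the same in the C8-C2 distance, the charge on C8 and the charge on C2, all at the transition state. On the position of the saddle point between the two sides, the transition state is central in both members. What remains is the product side, where the varied group sits on the new double bond C7-N3: the reaction energy in electronic energy at B3LYP-D3/TZVP in the gas phase (between the molecules of the two sides, each as the data set optimised it on its own) for the hydrogen member, 22.0 kcal/mol, is higher than that for the methyl member, 10.5 kcal/mol.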